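Question: how high is the barrier for the ring closure `Br[C:7](=[CH2:1])[CH:5]=[O:4].C1C[CH:8]=[CH:9]O1>>Br[C:7]1=[CH:5][O:4][C@H:9]2OCC[C@H:8]2[CH2:1]1`, how long are the two forming bonds at the saddle point, and where along the path does that saddle point lie?

The forecaster could see the drawn structures, the bonds that change, and the method and medium that were to be used. It could see nothing of what the calculation produced. From the drawing alone the following is plain: partner A is `C=C(Br)C=O`, which bears C1, O4, C5 and C7, and partner B is `C1=COCC1`, which bears C8 and C9. In partner A the bromine stands on C7, which is joined to the methylene carbon C1 and to the aldehyde carbon C5, and C5 carries O4. In partner B the alkene carbon C9 is bonded to the ring oxygen and C8 is its neighbour in a ring of five atoms. C1-C8 forms and O4-C9 forms. In the same step C1-C7 drops to a single bond, C5-O4 drops to a single bond, C8-C9 drops to a single bond, and C7-C5 rises to a double bond. The reacting atoms form a ring of six atoms at the transition state, in the endo arrangement.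

The forecaster reasoned that the bromine and the carbonyl group leave the aldehyde short of electrons. It reasoned that the ring oxygen of the other molecule pushes electron density onto the alkene carbon remote from it. That carbon should then attack the methylene end of the aldehyde, so the carbon-carbon bond was expected to be the more developed of the two at the saddle point. The carbon-oxygen contact was expected to remain clearly the longer one. The forecaster argued that neither new bond would be complete there and that the alkene of the ether would keep its double-bond character, so the transition state should be early. For the barrier, the forecaster thought that such a pairing should react on gentle warming, and it assumed that the thermal correction would add something on top of the electronic climb from the complex.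

Now the calculated geometry. The optimised saddle point has C1-C8 at 1.97 Å at the transition state. The forecast of 2.10 Å for C1-C8 was 0.13 Å too long, which counts as a hit. The other contact appears as O4-C9 at 2.54 Å. For this oxygen-carbon distance, the forecast of 2.50 Å for O4-C9 was 0.04 Å too short, which counts as a hit.

How far have the two bonds come? A convention is needed here: by bond order is meant the Wiberg bond order in the IAO basis, by charge the IAO charge, at B3LYP-D3(BJ)/def2-SVP. By that measure C1-C8 has made 51% of its change in bond order at the transition state, and O4-C9 has made 15% of its change in bond order. The average is also available: on average the two forming bonds stand at 33% of their change in bond order. Concerning the position of the saddle point along the path, the blind forecast that the transition state would be early holds: the transition state is early.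

What remains is the height. As to how energies are counted, barriers are counted from the complex of the two partners; unless something else is named they are given in free energy (harmonic, 1 atm), in the gas phase, at ωB97M-V/def2-TZVP//B3LYP-D3(BJ)/def2-SVP. The calculation finds a 23.7 kcal/mol barrier in free energy (harmonic, 1 atm) above the complex of the two partners at ωB97M-V/def2-TZVP//B3LYP-D3(BJ)/def2-SVP in the gas phase. On that figure, the blind forecast of 22.0 kcal/mol for the barrier in free energy (harmonic, 1 atm) above the complex of the two partners at ωB97M-V/def2-TZVP//B3LYP-D3(BJ)/def2-SVP in the gas phase was 1.7 kcal/mol too low, which counts as a hit.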